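`C/[C:7]([CH3:5])=[C:6](\c1ccncc1)[CH:9]=[O:3]`

Two methyl groups stand on C7, and a pyridine ring and an aldehyde group stand on C6, the two ends of the carbon-carbon double bond in `C/[C:7]([CH3:5])=[C:6](\c1ccncc1)[CH:9]=[O:3]>>C[C:7](=[CH2:5])/[C:6](c1ccncc1)=[CH:9]\[OH:3]`. As drawn, from left to right, this step is a [1,5] sigmatropic shift of hydrogen from a methyl group, cis to the carbonyl group, to the oxygen of an enone or enal, giving a dienol. The reactant is an enal with its aldehyde carbon at C9 and its carbonyl oxygen at O3, and the product, an isomer of it, is a dienol. The atoms C5, C7, C6, C9 and O3 form an unbranched chain of five atoms in that order, with H5 on the methyl carbon C5 at one end of the chain. H5-O3 forms, and O3 is then the oxygen of a hydroxyl group on C9. H5-C5 breaks, and C5 is then a methylene end carrying the two remaining hydrogens. C5-C7 rises to a double bond, and C7-C6 drops to a single bond. C6-C9 rises to a double bond, and C9-O3 drops to a single bond. In the product, the pyridine ring stands at one end of the new C6-C9 double bond and the hydroxyl group at the other. The remaining methyl group on C7 stands on the new C5-C7 double bond. As drawn, C7 and O3 lie cis across C6-C9. Both sides are neutral molecules with no formal charge. Both reaction energies are differences between the reactant and the product, each at its lowest located minimum, product side less reactant side; the level is B3LYP-D3(BJ)/def2-SVP in the gas phase, for geometries and harmonic frequencies too; in this class one molecule becomes another. The correction of this step is +0.9 kcal/mol: its reaction energy is 7.5 kcal/mol in electronic energy and 8.4 kcal/mol with zero-point energy. The correction is a change in zero-point energy, the energy that every vibration keeps even at absolute zero: no molecule is gained or lost here, so the correction reflects stiffer or softer vibrations, not more or fewer of them. For the 14,077 computed steps of whatever class in which one molecule becomes another, the largest with 26 non-hydrogen atoms, around a median of 0.0 kcal/mol, four in five of the corrections lie from -0.9 kcal/mol to +1.8 kcal/mol; for any such step of a class not counted here the electronic reaction energy stands as the estimate; margin 1.8 kcal/mol. Narrowed to this class (153 counted steps) the median correction is +0.8 kcal/mol and four in five fall between +0.5 kcal/mol and +1.0 kcal/mol; this step lies inside that range. The reaction energy with zero-point energy of a further step of this class is estimated by its electronic reaction energy plus 0.8 kcal/mol, the margin being 0.3 kcal/mol (how far that range reaches from its median); it is the correction's spread that the margin measures: how accurate the reaction energy is at this level is another matter. Here the rule by the count of molecules leaves 7.5 kcal/mol as it stands, and the calculation gives 8.4 kcal/mol: a gap of 0.9 kcal/mol, inside that rule's margin of 1.8 kcal/mol. The class's rule yields 7.5 kcal/mol plus 0.8 kcal/mol, that is 8.3 kcal/mol, and leaves 0.1 kcal/mol to the computed 8.4 kcal/mol: inside the class's margin of 0.3 kcal/mol; on this step the class's rule is the closer of the two.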